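`C[n:4]1[n:3][n:9][c:1](-c2ccc(-c3ccccn3)o2)[n:6]1`

The bonds at issue, C1-N9 and N4-N3, are read off the reaction as drawn: `C[n:4]1[n:3][n:9][c:1](-c2ccc(-c3ccccn3)o2)[n:6]1>>C[N-:4][N+:6]#[C:1]c1ccc(-c2ccccn2)o1.[N:3]#[N:9]`. As drawn, from left to right, this step is a loss of dinitrogen from a 2-substituted tetrazole to a nitrile imine. The reactant holds a five-membered ring of four nitrogen atoms and one carbon atom, running N4, N3, N9, C1, N6 and closing through a link from N6 back to N4. N4 bears a methyl group. C1 bears a furan ring, attached through a furan carbon next to the furan oxygen. The other carbon next to that oxygen carries a pyridine ring, attached through the pyridine carbon next to the pyridine nitrogen. The reactant is drawn with no formal charge. C1-N9 breaks and N4-N3 breaks, and the ring opens at both ends of the N3-N9 link. The step forms no bond between atoms that are unconnected in the reactant. N3 and N9 make up one product, dinitrogen, in which N3-N9 is drawn as a triple bond. The other product, `C[N-:4][N+:6]#[C:1]c1ccc(-c2ccccn2)o1`, is an open chain: the methyl group stands on N4, N4 is bonded to N6, N6 is bonded to C1, and C1 is bonded to the furan ring. C1-N6 is drawn in this chain as a triple bond. N4 carries a formal negative charge and N6 a formal positive charge, which leaves the chain neutral overall. The two levels differ in how the energy is computed, not in the structures: the geometries are those of B3LYP-D3(BJ)/def2-SVP; each reaction energy is taken between the separate, relaxed molecules of the two sides; electronic energies in the gas phase are used throughout. The reaction energy of this step is 20.6 kcal/mol at B3LYP/def2-SVP, 24.2 kcal/mol at B3LYP-D3(BJ)/def2-SVP; the shift is +3.6 kcal/mol. Among the 274 steps counted for this class, shifts run from +2.9 kcal/mol to +4.3 kcal/mol in eight cases of ten, with a median of +3.6 kcal/mol; this step, one of those counted, lies inside that span. Given a further step of the class, add 3.6 kcal/mol to the value at B3LYP/def2-SVP, and the result estimates that step's reaction energy at B3LYP-D3(BJ)/def2-SVP; 0.7 kcal/mol is the margin (how far that span reaches from its median); it is the shift's spread that the margin measures: how near either level comes to the true value is another matter. Worked on this step, 20.6 kcal/mol plus 3.6 kcal/mol makes 24.2 kcal/mol: the value at B3LYP-D3(BJ)/def2-SVP, to the tenth.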